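I begin with the drawing: `C[C@@:8]1(c2ccccn2)[CH:3]=[CH:1][CH2:5][S:7]1(=O)=O>>C/[C:8](c1ccccn1)=[CH:3]\[CH:1]=[CH2:5].O=[S:7]=O`. C8 carries a methyl group and a pyridyl ring and is bonded to S7. C5 is a methylene next to S7. S7 carries two oxygens. The ring has five atoms, with the double bond between C3 and C1. As drawn, from left to right, this step is a cheletropic loss of sulfur dioxide from a 3-sulfolene to a diene. So I commit to the bond changes. C8-S7 breaks. C5-S7 breaks. C8-C3 rises to a double bond. C1-C5 rises to a double bond. C3-C1 drops to a single bond.

How high should the climb be? The forecaster reasoned that a quaternary C8 would weaken the C8-S7 bond. It expected the pyridyl ring to delocalize any radical or partial charge at C8. The forecaster thought the methyl group would add stabilization too. The barrier was expected to sit below that of an unsubstituted sulfolene.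

And the energy balance? The forecaster argued that two carbon-sulfur sigma bonds would be traded for one more carbon-carbon pi bond plus the strong bonding in free sulfur dioxide. It expected the conjugated diene to gain some stabilization from the pyridyl ring. The product side should lie below the reactant in electronic energy.

Now I need numbers. Unless something else is named, an energy here is an electronic energy at ωB97M-V/def2-TZVP on geometries from B3LYP-D3(BJ)/def2-SVP in the gas phase, and a barrier is counted from the reactant at its lowest located minimum. The calculation gives a barrier in electronic energy above the reactant at its lowest located minimum at ωB97M-V/def2-TZVP//B3LYP-D3(BJ)/def2-SVP in the gas phase that comes to 32.3 kcal/mol. The blind forecast of 28.0 kcal/mol for the barrier in electronic energy above the reactant at its lowest located minimum at ωB97M-V/def2-TZVP//B3LYP-D3(BJ)/def2-SVP in the gas phase was 4.3 kcal/mol too low.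

I move on from the bare electronic energy. Zero-point energy is the vibrational energy a molecule keeps even in its lowest state. That term brings me to a barrier in electronic energy with zero-point energy above the reactant at its lowest located minimum at ωB97M-V/def2-TZVP//B3LYP-D3(BJ)/def2-SVP in the gas phase that comes to 30.5 kcal/mol. For enthalpy I write down a barrier in enthalpy above the reactant at its lowest located minimum at ωB97M-V/def2-TZVP//B3LYP-D3(BJ)/def2-SVP in the gas phase that comes to 30.8 kcal/mol. Free energy comes next, with a barrier in free energy (harmonic, 1 atm) above the reactant at its lowest located minimum at ωB97M-V/def2-TZVP//B3LYP-D3(BJ)/def2-SVP in the gas phase that comes to 29.7 kcal/mol. The treatment of the low modes gives a barrier in free energy (low modes after Grimme, 1 atm) above the reactant at its lowest located minimum at ωB97M-V/def2-TZVP//B3LYP-D3(BJ)/def2-SVP in the gas phase that comes to 29.7 kcal/mol. The other standard state gives a barrier in free energy (harmonic, 1 M) above the reactant at its lowest located minimum at ωB97M-V/def2-TZVP//B3LYP-D3(BJ)/def2-SVP in the gas phase that comes to 29.7 kcal/mol. Both at once give a barrier in free energy (low modes after Grimme, 1 M) above the reactant at its lowest located minimum at ωB97M-V/def2-TZVP//B3LYP-D3(BJ)/def2-SVP in the gas phase that comes to 29.7 kcal/mol.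

Now I keep the geometries and change the method. The barrier in electronic energy above the reactant at its lowest located minimum in the gas phase, always with the saddle point and the minima on both sides as optimised at B3LYP-D3(BJ)/def2-SVP, comes to 17.8 kcal/mol at B3LYP-D3(BJ)/def2-SVP, 21.7 kcal/mol at B3LYP-D3(BJ)/def2-TZVP, 26.4 kcal/mol at M06-2X/6-311+G(d,p), 31.3 kcal/mol at ωB97X-D/def2-TZVP and 32.3 kcal/mol at ωB97M-V/def2-TZVP. I take the shifts one at a time. Set against B3LYP-D3(BJ)/def2-SVP, B3LYP-D3(BJ)/def2-TZVP//B3LYP-D3(BJ)/def2-SVP raises the barrier, counted from the reactant at its lowest located minimum, by 3.9 kcal/mol, both in electronic energy in the gas phase. Next, set against B3LYP-D3(BJ)/def2-SVP, M06-2X/6-311+G(d,p)//B3LYP-D3(BJ)/def2-SVP raises the barrier, counted from the reactant at its lowest located minimum, by 8.6 kcal/mol, both in electronic energy in the gas phase. Then, set against B3LYP-D3(BJ)/def2-SVP, ωB97X-D/def2-TZVP//B3LYP-D3(BJ)/def2-SVP raises the barrier, counted from the reactant at its lowest located minimum, by 13.5 kcal/mol, both in electronic energy in the gas phase.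

Solvent comes last. Going from the gas phase to a conductor-like polarizable continuum model of acetonitrile at B3LYP-D3(BJ)/def2-SVP, in electronic energy, raises the barrier, counted from the reactant at its lowest located minimum, by 1.4 kcal/mol. Next, going from the gas phase to the SMD (solvation model based on density) continuum model of acetonitrile at B3LYP-D3(BJ)/def2-SVP, in electronic energy, raises the barrier, counted from the reactant at its lowest located minimum, by 1.1 kcal/mol. Then, going from the gas phase to a conductor-like polarizable continuum model of toluene at B3LYP-D3(BJ)/def2-SVP, in electronic energy, moves the barrier, counted from the reactant at its lowest located minimum, by 0.8 kcal/mol, which counts as about the same. Finally, going from the gas phase to the SMD (solvation model based on density) continuum model of toluene at B3LYP-D3(BJ)/def2-SVP, in electronic energy, moves the barrier, counted from the reactant at its lowest located minimum, by 0.3 kcal/mol, which counts as about the same.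

Where does the step lead? I note a reaction energy in electronic energy between the minima at the two ends of the path at B3LYP-D3(BJ)/def2-SVP in the gas phase that comes to -2.0 kcal/mol. I get a reaction energy in electronic energy between the minima at the two ends of the path at ωB97M-V/def2-TZVP//B3LYP-D3(BJ)/def2-SVP in the gas phase that comes to 10.8 kcal/mol. I also have a reaction energy in electronic energy between the separate, relaxed molecules of the two sides at ωB97M-V/def2-TZVP//B3LYP-D3(BJ)/def2-SVP in the gas phase that comes to 14.5 kcal/mol. The blind forecast of -6.0 kcal/mol for the reaction energy in electronic energy between the separate, relaxed molecules of the two sides at ωB97M-V/def2-TZVP//B3LYP-D3(BJ)/def2-SVP in the gas phase was 20.5 kcal/mol too low.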